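`N#CC[N:1]=[N+:8]=[N-:3].CC(=O)N[CH:5]=[CH2:6]`

Question: between the two sides of this step, which bonds are new, which are gone, and what sits at the atoms that react?

The ring of atoms in which the bonds change runs N1, N8, N3, C5, C6 and back to N1, in the reaction as drawn: `N#CC[N:1]=[N+:8]=[N-:3].CC(=O)N[CH:5]=[CH2:6]>>CC(=O)N[C@H:5]1[N:3]=[N:8][N:1](CC#N)[CH2:6]1`. As drawn, from left to right, this step is a 1,3-dipolar cycloaddition of an azide to an alkene.

On the left stand two molecules. The azide `N#CC[N:1]=[N+:8]=[N-:3]` is a chain of three nitrogens, with a formal positive charge on the central N8 and a formal negative charge on the terminal N3; N1, at the other end, bears a methylene group that carries the cyano group. The alkene `[CH2:6]=[CH:5]NC(C)=O` has its double bond between C5 and C6; C5 bears the nitrogen of an acetamide group, and C6 is a methylene end. On the right stands one molecule, `CC(=O)N[C@@H:5]1[CH2:6][N:1](CC#N)[N:8]=[N:3]1`, with a ring of three nitrogens and two carbons. Two bonds are new: N1-C6 forms, joining the substituted azide end to the methylene end of the alkene, and N3-C5 forms, joining the free azide end to the carbon with the acetamide group. No atom leaves. Of the drawn double bonds, C6-C5 drops to a single bond and N1-N8 drops to a single bond. The formal charges on N8 and N3 are gone on the right. C5 is a stereocentre there, drawn in one configuration.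

The class is one in which two molecules become one; the level is B3LYP-D3(BJ)/def2-SVP in the gas phase, for geometries and harmonic frequencies too; each reaction energy is the difference between the separate, relaxed molecules of the two sides: what the product side has, less what the reactant side has; 298.15 K, every species an ideal gas at 1 atm. A correction of +17.2 kcal/mol leads from this step's reaction energy of -28.1 kcal/mol in electronic energy to -10.9 kcal/mol in free energy. Two molecules end as one, so free motion has turned into vibration: the entropy term alone comes to +14.1 kcal/mol; the remaining +3.1 kcal/mol of the correction comes from zero-point energy and thermal enthalpy. For the 22,021 computed steps of whatever class in which two molecules become one, the largest with 28 non-hydrogen atoms, the middle one of the corrections is +18.1 kcal/mol; four in five stay between +16.1 kcal/mol and +19.7 kcal/mol; for a similar step of a class not counted here: add 18.1 kcal/mol to its electronic reaction energy; margin 2.0 kcal/mol. That count is mostly of cycloadditions, though, and a whole class of any kind can lie outside its margin, often at about 15 kcal/mol. Counting this class alone, 636 steps give a median correction of +17.5 kcal/mol, four in five between +16.6 kcal/mol and +18.5 kcal/mol; this step lies inside that range. The finer rule puts the reaction energy in free energy of a further step of the class at its electronic reaction energy plus 17.5 kcal/mol, margin 1.0 kcal/mol, that range's farthest reach from its median; it is the correction's spread that the margin measures: how accurate the reaction energy is at this level is another matter. For this step the count of molecules alone leads to -10.0 kcal/mol, the calculation to -10.9 kcal/mol: a gap of 0.9 kcal/mol, inside the count's margin of 2.0 kcal/mol. With the class known, -28.1 kcal/mol plus 17.5 kcal/mol comes to -10.6 kcal/mol, which leaves 0.3 kcal/mol to the computed -10.9 kcal/mol, inside the class's margin of 1.0 kcal/mol; on this step the class's rule is the closer of the two.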